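Notes to self, reading the drawn groups of this step: `c1(c(O)c(c(cc1C)COCc1ccccc1)[CH:8]=[O:10])O.C1C[C@@H](C([OH:1])=O)[N:6](C1)[C:2]1CCOC[CH:5]=1>>C1[C@@H](C(=O)[O-:1])/[N+:6](CC1)=[C:2]1\[C@@H:5]([C@@H:8]([OH:10])c2c(cc(C)c(c2O)O)COCc2ccccc2)COCC1`. C8 is the aldehyde carbon of the substrate, double-bonded to O10 and attached to a benzene ring. The two ring positions beside it carry a benzyloxymethyl group and a hydroxyl group, and the ring also has a second hydroxyl group and a methyl group. In the pyranone proline enamine, C2 and C5 share the double bond, and C2 carries N6. That double bond lies in a six-membered ring holding one oxygen atom. The carbon next to N6 bears the carboxylic acid, with H1 on O1.

Across the arrow, C8-C5 forms, O10-H1 forms and H1-O1 breaks. C2-C5 becomes a single bond, N6-C2 rises to a double bond, and C8-O10 turns into a single bond. The product has a positive charge on N6 and a negative charge on O1.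

What happens here is an addition of a proline enamine to an aldehyde.

The forecaster reasoned that the acid would activate the carbonyl and prevent a bare alkoxide, and it expected this to keep the intrinsic barrier down. The forecaster judged the aldehyde less favourable than a simple one. Substituents on both sides and electron donation from the oxygen-rich ring should weaken C8 as an electrophile. The neighbouring hydroxyl group might assist in part. The forecaster argued that attraction between these two fairly large partners should offset much of the cost of organizing the transition state, and it expected the saddle point to lie above the isolated molecules.

The forecaster thought that turning the carbonyl pi bond into a carbon-carbon sigma bond should pay, but charge separation should cost energy in the gas phase. It expected the aldehyde's conjugation with the ring and its internal contact to be lost as well. The forecaster reasoned that close contact between carboxylate and iminium should recover much of that cost, and it expected further contacts from the hydroxyl groups to help. The forecaster concluded that the step should be downhill overall.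

Gas-phase electronic energy is meant, measured from the separate molecules, unless noted. The energies and structures were produced by OrbMol v2, which is a neural network potential.

For this step the computation finds a barrier of 5.0 kcal/mol above the separate molecules, in electronic energy. On the height of the saddle point, the blind guess of 6.0 kcal/mol for the barrier in electronic energy above the separate molecules came out 1.0 kcal/mol too high. The path began from a single starting conformer.

Next, the kind of energy. The treatment of low modes after Grimme gives each vibration an entropy between that of a harmonic oscillator and that of a free rotor, closer to the rotor the softer the vibration, while zero-point energy and enthalpy stay harmonic. On the scale of free energy (298 K and 1 atm, Grimme's treatment of low modes), the barrier counted from the separate molecules lies 16.6 kcal/mol higher than in electronic energy. That leaves a barrier of 21.6 kcal/mol above the isolated molecules, in free energy.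

Next question: what zero does the barrier stand on? The electronic barrier is 11.7 kcal/mol higher from the complex of both partners than from the separate molecules. The computation gives a barrier of 16.7 kcal/mol above the partners' complex, in electronic energy. Beside it stands a barrier of 18.3 kcal/mol above the two partners' complex, in free energy.

Now where the step leads. The step has a -9.0 kcal/mol reaction energy between the separate, relaxed molecules of the two sides, in electronic energy. The blind guess of -8.0 kcal/mol for the reaction energy in electronic energy between the separate, relaxed molecules of both sides turned out 1.0 kcal/mol too high. The calculation also shows a 2.7 kcal/mol reaction energy between the two end minima (the zero here is the complex, not the isolated molecules), in electronic energy. The potential approximates ωB97M-V in def2-TZVPD. A correction fitted to DFT on steps of this kind lowered the energy of the saddle point by three tenths of a kcal/mol. Zero-point energy is not part of the electronic energies, while a hydrogen moves in this step. A hydrogen bond that is not drawn joins a hydroxyl hydrogen of the substrate to O10 at all three points.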